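A: Start from the drawn reactant, `O=[C:2]1O[CH:8]1[CH:7](O)[O:1]O`. C2 is a carbonyl carbon in a three-membered ring, joined to a ring oxygen and to C8. C8 carries one hydrogen and the side-chain carbon C7. C7 bears a hydroxyl group and the hydroperoxy group, whose inner oxygen is O1.

B: And the product, `O=[C:2](O/[CH:8]=[CH:7]\O)[O:1]O`?

A: The small ring is gone. C2 keeps its carbonyl oxygen and the former ring oxygen, and now holds O1 with its hydroxyl end. The former ring oxygen still links C2 to C8.

B: So which bonds must change?

A: C2-O1 forms. C8-C2 breaks, and C7-O1 breaks. C7-C8 rises to a double bond, with the hydroxyl group still on C7.

B: The hydroperoxy group passes from C7 to C2, then. What shape does the saddle point take?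

A: The reacting atoms O1, C2, C8 and C7 form a ring of four atoms at the saddle point. The geometries come from B3LYP-D3(BJ)/def2-SVP.

B: How high is the barrier there, and what do the other levels give on the same structures? How far does each differ from the geometry's own level?

A: The convention comes before any number: energies are given in electronic energy at B3LYP-D3(BJ)/def2-SVP in the gas phase, unless something else is named, and a barrier is counted from the minimum at the reactant end of the path. For this migration of O1, the calculation finds a barrier in electronic energy above the minimum at the reactant end of the path at B3LYP-D3(BJ)/def2-SVP in the gas phase that comes to 43.7 kcal/mol.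

B: Take the dispersion term away.

A: That leaves a barrier in electronic energy above the minimum at the reactant end of the path at B3LYP/def2-SVP//B3LYP-D3(BJ)/def2-SVP in the gas phase that comes to 43.9 kcal/mol.

B: Next the two levels with the other basis set.

A: One single point yields a barrier in electronic energy above the minimum at the reactant end of the path at M06-2X/def2-TZVP//B3LYP-D3(BJ)/def2-SVP in the gas phase that comes to 49.1 kcal/mol. The other yields a barrier in electronic energy above the minimum at the reactant end of the path at ωB97M-V/def2-TZVP//B3LYP-D3(BJ)/def2-SVP in the gas phase that comes to 46.6 kcal/mol.

B: What about the reaction energy, in the same order of levels?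

A: The geometry's own level has a -21.0 kcal/mol reaction energy in electronic energy between the minima at the two ends of the path at B3LYP-D3(BJ)/def2-SVP in the gas phase. The dispersion-free single point has a -21.4 kcal/mol reaction energy in electronic energy between the minima at the two ends of the path at B3LYP/def2-SVP//B3LYP-D3(BJ)/def2-SVP in the gas phase. Then come a -17.2 kcal/mol reaction energy in electronic energy between the minima at the two ends of the path at M06-2X/def2-TZVP//B3LYP-D3(BJ)/def2-SVP in the gas phase and a -16.4 kcal/mol reaction energy in electronic energy between the minima at the two ends of the path at ωB97M-V/def2-TZVP//B3LYP-D3(BJ)/def2-SVP in the gas phase.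

B: Now the shifts of the barrier against the geometry's own level. What does the dispersion term do?

A: At B3LYP-D3(BJ)/def2-SVP, in electronic energy, the D3(BJ) dispersion term moves the barrier, counted from the minimum at the reactant end of the path, by 0.1 kcal/mol, which counts as about the same.

B: And the remaining two?

A: In electronic energy in the gas phase, the change from B3LYP-D3(BJ)/def2-SVP to M06-2X/def2-TZVP//B3LYP-D3(BJ)/def2-SVP raises the barrier, counted from the minimum at the reactant end of the path, by 5.4 kcal/mol. In electronic energy in the gas phase, the change from B3LYP-D3(BJ)/def2-SVP to ωB97M-V/def2-TZVP//B3LYP-D3(BJ)/def2-SVP raises the barrier, counted from the minimum at the reactant end of the path, by 2.9 kcal/mol.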